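A: Start with the drawing, `[H]/[N:9]=[N:2]/[N:8](C)[C:7](=O)O`. N8 carries a methyl group, the carboxyl carbon C7 and the central nitrogen N2. N2 is doubly bonded to N9, and N9 bears a hydrogen. C7 itself holds a carbonyl oxygen and a hydroxyl group.

B: And the product?

A: `[H]/[N:9]=[N+:2](\[C:7](=O)O)[N-:8]C`. The carboxyl group now sits on N2, which is drawn with a positive formal charge. N8 keeps its methyl group and is drawn with a negative formal charge.

B: So C7-N2 forms and N8-C7 breaks. N2 and N8 are neighbours, which leaves the reacting atoms N2, N8 and C7 in a ring of three at the transition state. What would one say from the structures alone?

A: A forecaster who saw only the structures reasoned that the charge-separated product should lie above the neutral reactant in a medium that offers it no support. It expected that to push the saddle point toward the product side. It also expected the loss of the amide-like bonding at N8-C7 and the charge separation to make the climb costly, and it guessed a value for it.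

B: And the sequence of the two bonds?

A: The forecaster pictured the lone pair on N2 reaching for the electrophilic C7, so that C7 would briefly be bridged between both nitrogens. It thought that N8-C7 would let go only afterwards. The path would then run in two stages, an addition and a departure, over one saddle point.

B: Then let us walk the path. Conventions before anything else.

A: For the energies, unless something else is named, an energy here is an electronic energy at B3LYP-D3(BJ)/def2-SVP in the gas phase, and a barrier is counted from the minimum at the reactant end of the path. For the bonding, the charges are IAO charges and the bond orders are of Wiberg's kind, in the IAO basis.

B: Where do C7 and the two nitrogens stand at the reactant end of the stretch?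

A: In the calculation, at 1% of the stretch of the path in which the bonds change the electronic energy at B3LYP-D3(BJ)/def2-SVP in the gas phase is 10.9 kcal/mol above the minimum at the reactant end of the path, with C7-N2 at 2.28 Å (bond order 0.01), N8-C7 at 1.43 Å (0.97).

B: Next I want the top of the profile. How high is it?

A: The computed path has a barrier in electronic energy above the minimum at the reactant end of the path at B3LYP-D3(BJ)/def2-SVP in the gas phase that comes to 60.7 kcal/mol. A single-point refinement on the same geometry yields a barrier in electronic energy above the minimum at the reactant end of the path at ωB97M-V/def2-TZVP//B3LYP-D3(BJ)/def2-SVP in the gas phase that comes to 62.7 kcal/mol.

B: Against the value named beforehand?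

A: The blind forecast of 40.0 kcal/mol for the barrier in electronic energy above the minimum at the reactant end of the path at B3LYP-D3(BJ)/def2-SVP in the gas phase lies 20.7 kcal/mol under the calculated value.

B: Where on the path does that summit lie?

A: By the calculation, the transition state comes at 72% of the stretch of the path in which the bonds change. On its position, the blind forecast that the transition state would be late holds: judged by how far the bond changes have come, the transition state is late.

B: Now the two bonds themselves. Where does each pass its midpoint?

A: For the new bond, C7-N2 reaches half of its change at 64% of the stretch of the path in which the bonds change. For the old one, N8-C7 reaches half of its change at 68% of that stretch.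

B: Does that decide a sequence?

A: As to the sequence, the blind forecast that C7-N2 would change before N8-C7 along the path stays open: the calculation does not settle it.

B: And the number of stages?

A: The forecast that the path would run in two stages does not hold: the path has a single stage.

B: Last, the product end. What do C7 and its two nitrogen partners look like there, and what is the energy?

A: Near the end of the stretch, at 99% of the stretch of the path in which the bonds change the electronic energy at B3LYP-D3(BJ)/def2-SVP in the gas phase is 45.6 kcal/mol above the minimum at the reactant end of the path, with C7-N2 at 1.48 Å (bond order 0.83), N8-C7 at 2.10 Å (0.09).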